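`O=[c:1]1[o:8][c:5](-c2ccc(-c3ccco3)cc2)[n:7][s:6]1`

Notes on a ring that sheds carbon dioxide. C5 carries a phenyl ring, and the para position of that phenyl ring bears a furyl group, joined through the furan carbon next to its oxygen. C1 carries an exocyclic carbonyl oxygen, which has no label. O8 stands between C1 and C5, S6 stands between C1 and N7, and N7 links S6 back to C5.

Written out, the reaction is `O=[c:1]1[o:8][c:5](-c2ccc(-c3ccco3)cc2)[n:7][s:6]1>>O=[C:1]=[O:8].c1coc(-c2ccc([C:5]#[N+:7][S-:6])cc2)c1`.

Left side first: a five-membered ring of C1, O8, C5, N7 and S6, with a single double bond inside the ring as drawn, between C5 and N7. C1 has three neighbours, all of them heteroatoms: O8, S6 and the exocyclic oxygen. C5 also has three neighbours: O8, N7 and the phenyl carbon.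

Now the right side, which has two fragments. Carbon dioxide holds C1, O8 and the exocyclic oxygen. The other fragment holds C5, N7 and S6, with the aryl group still on C5, and it is drawn with a positive formal charge on N7 and a negative formal charge on S6. N7 keeps both of its neighbours, C5 and S6, while S6 ends up bonded to N7 alone.

Bookkeeping from left to right: C5-O8 breaks and S6-C1 breaks. Both are ring bonds, so the ring opens at two places, and no new bond appears between atoms that were apart. C1-O8 gains double-bond character, and C5-N7 rises to a triple bond as drawn. The phenyl and furan rings hold none of the changing bonds; they simply stay attached to C5.

What does it cost to take this ring apart?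

Energies are electronic, at B3LYP-D3(BJ)/def2-SVP; the barrier is counted from the minimum at the reactant end of the path; each number in a solvent rests on single points at the gas-phase geometries and is set against the gas phase; 0.5 kcal/mol or less counts as about the same.

The calculation gives a barrier of 33.5 kcal/mol in the gas phase for the loss of carbon dioxide from this ring.

For acetonitrile, the conductor-like model lowers the barrier by 1.3 kcal/mol; SMD lowers it by 1.6 kcal/mol.

For toluene, the conductor-like model lowers the barrier by 0.6 kcal/mol; SMD lowers it by 0.9 kcal/mol.

Of the two solvents in the conductor-like model, acetonitrile gives the lower barrier, by 0.7 kcal/mol.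

The charges are IAO charges.

The labelled atoms are the ring atoms as drawn, C1, O8, C5, N7 and S6, and at them C5-O8 and S6-C1 break while C1-O8 and C5-N7 gain bond order.

At the transition state the labelled atoms bear 0.21 e less charge, signs aside, than at the reactant end of the path.

In every 100 steps computed alike whose labelled atoms bear over 0.10 e less charge, signs aside, at the transition state, acetonitrile in the conductor-like model lowers the barrier in 31, raises it in 34 and leaves it about the same in 35: this step belongs to the 31 with the lower barrier; in SMD acetonitrile lowers this step's barrier. This step's gas-phase barrier is better taken from ωB97M-V/def2-TZVP, which on the same geometries gives 41.3 kcal/mol.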